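What the forecaster could see was the pair of drawn structures, the bonds that change, and the level and medium of the calculation; what it could not see was any number from that calculation. The reactant is `C/[N:7]=[N+:5](/[N-:9]C)[CH2:2]O` and the product is `C/[N:7]=[N:5]/[N:9](C)[CH2:2]O`. As drawn, the reactant carries a formal positive charge on N5 and a formal negative charge on N9, and the hydroxymethyl carbon C2 is bonded to N5. In the product both formal charges are gone and C2 is bonded to N9. Between the two pictures C2-N5 breaks and C2-N9 forms. C2, N5 and N9 make up a ring of three atoms at the saddle point.

From the structures the forecaster reasoned that quenching two adjacent opposite charges should give a large driving force. It reasoned that C2 would bridge N5 and N9 at once in a three-membered arrangement. The forecaster argued that such a shift of a saturated carbon would lack the favour of symmetry, so that the barrier should stay well above a small one despite the pull toward the product. The forecaster thought that the hydroxyl oxygen on C2 could stabilise partial positive or radical character at the migrating carbon, which should take something off the cost. The forecaster judged that the two methyl groups would be spectators, and it thought that they might add slightly to the barrier. On geometry, the forecaster reasoned that the nitrogen-nitrogen distance would force a tight bridge, so that both partial bonds should be of like length. The forecaster concluded that the transition state should be called central.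

Now the calculation, beginning with the geometry. The saddle point shows 2.06 Å for C2-N5 and 2.21 Å for C2-N9 at the transition state. For what lies behind these distances a convention is needed: the bond orders are of Wiberg's kind, in the IAO basis and the charges are IAO charges, at B3LYP-D3(BJ)/def2-SVP on the data set's geometries. The calculation gives C2-N5 with a bond order of 0.31 at the transition state and C2-N9 with a bond order of 0.28. On how far each has come: C2-N5 has made 65% of its change in bond order, and C2-N9 has made 27% of its change in bond order. On average the two forming and breaking bonds stand at 46% of their change in bond order. The neighbouring bond N5-N7 appears with a bond order of 1.57. The charges that the calculation gives are 0.00 e on N5, 0.07 e on C2 and -0.27 e on N9.

The question of height comes next, and it needs its own convention: unless something else is named, an energy here is an electronic energy at B3LYP-D3/TZVP in the gas phase, and a barrier is counted from the reactant as the data set optimised it on its own. The RGD1 data set reports no path followed from this saddle point at a DFT level; it assigned the saddle point to this reaction with a trained classifier; the energies, at B3LYP-D3/TZVP, are the set's own, and the bond orders and charges are ours, at B3LYP-D3(BJ)/def2-SVP on the set's geometries. The data set lists this step in the opposite direction: the side told here as the reactant is the one that it lists as the product, and the barrier told here is counted from the data set's own energies of the saddle point and of that side. For the shift of C2 the calculation gives a 46.6 kcal/mol barrier in electronic energy at B3LYP-D3/TZVP in the gas phase (above the reactant as the data set optimised it on its own). Between the two sides it gives a reaction energy in electronic energy at B3LYP-D3/TZVP in the gas phase (between the molecules of the two sides, each as the data set optimised it on its own) that comes to -20.8 kcal/mol. For the back reaction it gives a reverse barrier of 67.4 kcal/mol in electronic energy at B3LYP-D3/TZVP in the gas phase (above the product as the data set optimised it on its own).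

The verdicts can be taken item by item. On the height: the blind forecast of 30.0 kcal/mol for the barrier in electronic energy at B3LYP-D3/TZVP in the gas phase (above the reactant as the data set optimised it on its own) came out 16.6 kcal/mol too low. On the breaking bond: the blind forecast of 1.95 Å for C2-N5 at the transition state came out 0.11 Å too short, which counts as a hit. On the forming bond: the forecast of 2.05 Å for C2-N9 came out 0.16 Å too short. On the character of the saddle point: the blind forecast that the transition state would be central holds: this is a central transition state.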